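`C/[N:4]=[N+:5](\C)[N-:3]C1CC1.C1C[CH:8]=[CH:6]O1`

N4-C6 and N3-C8 are the two bonds I have to make in `C/[N:4]=[N+:5](\C)[N-:3]C1CC1.C1C[CH:8]=[CH:6]O1>>C[N:4]1[N:5](C)[N:3](C2CC2)[C@@H:8]2CCO[C@H:6]12`. As drawn, from left to right, this step is a 1,3-dipolar cycloaddition of an azimine to an alkene. The three-nitrogen partner carries a methyl group on N4, a methyl group on N5 and a cyclopropyl group on N3. The alkene belongs to a five-membered ring, with the ring oxygen on C6. Nothing is broken outright: C6-C8 drops to a single bond, and N4-N5 drops to a single bond. N4, N5, N3, C8 and C6 close up into a new five-membered ring, fused to the oxygen ring at C6-C8. At the transition state the reacting atoms form a ring of five atoms, exo: the rest of the alkene's ring points away from the dipole's middle atom, N5.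

As a bench chemist I want one number for this barrier. How high is it? And does that number stay put when I change the kind of energy, or the point I count from?

For the plain number, barriers are counted from the separated molecules; unless something else is named they are given in electronic energy, in the gas phase, at ωB97M-V/def2-TZVP//B3LYP-D3(BJ)/def2-SVP. The calculation gives a barrier in electronic energy above the separated molecules at ωB97M-V/def2-TZVP//B3LYP-D3(BJ)/def2-SVP in the gas phase that comes to 18.4 kcal/mol. A molecule keeps some vibrational energy even when it is as cold as it can get. With that term in the count, the same saddle point has a barrier in electronic energy with zero-point energy above the separated molecules at ωB97M-V/def2-TZVP//B3LYP-D3(BJ)/def2-SVP in the gas phase that comes to 19.6 kcal/mol. Enthalpy is the next kind of energy, and there the saddle point has a barrier in enthalpy above the separated molecules at ωB97M-V/def2-TZVP//B3LYP-D3(BJ)/def2-SVP in the gas phase that comes to 18.9 kcal/mol. Free energy comes next, with a barrier in free energy (harmonic, 1 atm) above the separated molecules at ωB97M-V/def2-TZVP//B3LYP-D3(BJ)/def2-SVP in the gas phase that comes to 33.5 kcal/mol. The treatment of the low modes brings a barrier in free energy (low modes after Grimme, 1 atm) above the separated molecules at ωB97M-V/def2-TZVP//B3LYP-D3(BJ)/def2-SVP in the gas phase that comes to 33.6 kcal/mol. The standard state is the last setting to change, which brings a barrier in free energy (harmonic, 1 M) above the separated molecules at ωB97M-V/def2-TZVP//B3LYP-D3(BJ)/def2-SVP in the gas phase that comes to 31.6 kcal/mol. With both the low modes and the standard state treated this way, I read a barrier in free energy (low modes after Grimme, 1 M) above the separated molecules at ωB97M-V/def2-TZVP//B3LYP-D3(BJ)/def2-SVP in the gas phase that comes to 31.7 kcal/mol.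

Now the starting point. The two partners can also rest together as a complex, and that minimum at the reactant end of the path is a second zero. Starting there, the same saddle point has a barrier in electronic energy above the complex of the two partners at ωB97M-V/def2-TZVP//B3LYP-D3(BJ)/def2-SVP in the gas phase that comes to 25.4 kcal/mol. How far apart do the two zeros lie? Counted from the complex of the two partners the barrier in electronic energy at B3LYP-D3(BJ)/def2-SVP in the gas phase is 9.4 kcal/mol higher than counted from the separated molecules. Keep basis-set superposition in mind: with a double-zeta basis, partners that sit close use each other's basis functions, so the complex and the saddle point both come out a few kcal/mol too low relative to the separated molecules.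

Where does the step lead? The calculation also has a -25.1 kcal/mol reaction energy in electronic energy between the minima at the two ends of the path at B3LYP-D3(BJ)/def2-SVP in the gas phase. The step ends with a -31.5 kcal/mol reaction energy in electronic energy between the minima at the two ends of the path at ωB97M-V/def2-TZVP//B3LYP-D3(BJ)/def2-SVP in the gas phase.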